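Which bonds have to be made and which broken in `CC(=O)[N-:3][N+:1](C)=[CH2:4].C1CC1[CH:5]=[CH2:9]>>CC(=O)[N:3]1[N:1](C)[CH2:4][C@@H:5](C2CC2)[CH2:9]1`?

The step drawn here, read from left to right, is a 1,3-dipolar cycloaddition of an azomethine imine to an alkene.

Two bonds form: C4-C5 and N3-C9. C4-N1 drops to a single bond, and C5-C9 drops to a single bond. No link between two atoms is gone on the product side.

What is the molecule that carries the charges? It is `[CH2:4]=[N+:1](C)[N-:3]C(C)=O`, an open chain of C4, N1 and N3. C4 is a methylene end, doubly bonded to N1. N1 bears a methyl group and the formal positive charge. N3 bears an acetyl group and the formal negative charge.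

What is its partner? It is `[CH2:9]=[CH:5]C1CC1`, an alkene with C5 and C9 as its two carbons. C5 bears one hydrogen and a cyclopropyl group, and C9 is a methylene end.

Which end meets which? C4 bonds to C5, the carbon with the cyclopropyl group, and N3 bonds to C9, the methylene end of the alkene.

What stands on the right? It is `CC(=O)[N:3]1[CH2:9][C@H:5](C2CC2)[CH2:4][N:1]1C`, a neutral molecule with a ring of five atoms, in the order N3, N1, C4, C5, C9. C5 is drawn as a stereocentre.

A reaction energy is the difference between the separate, relaxed molecules of the two sides; one set of geometries, optimised at B3LYP-D3(BJ)/def2-SVP, serves both levels; the comparison is of electronic energies in the gas phase. From B3LYP/def2-SVP to B3LYP-D3(BJ)/def2-SVP this step's reaction energy goes from -38.4 kcal/mol to -46.3 kcal/mol; the shift is -7.9 kcal/mol. In this class, with 238 steps counted, the shift has a median of -8.8 kcal/mol, eight of ten from -10.7 kcal/mol to -7.3 kcal/mol; this step is among those counted and lies inside that span. For a further step of this class, take 8.8 kcal/mol off its reaction energy at B3LYP/def2-SVP to estimate the one at B3LYP-D3(BJ)/def2-SVP; the margin is 1.9 kcal/mol, that span's farthest reach from its median; it is the shift's spread that the margin measures: how near either level comes to the true value is another matter. Applied to this step, the rule turns -38.4 kcal/mol into -47.2 kcal/mol (less 8.8 kcal/mol); the value computed at B3LYP-D3(BJ)/def2-SVP is -46.3 kcal/mol; 0.9 kcal/mol apart, inside the margin.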